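The forecaster's first thought went to the step as drawn, `C[N:2]([CH2:3][CH:4]=[CH2:5])[C:7](C(=O)C(F)(F)F)=[CH2:8]>>C/[N:2]=[C:7](/C(=O)C(F)(F)F)[CH2:8][CH2:5][CH:4]=[CH2:3]`. As drawn, from left to right, this step is a Claisen-type [3,3]-sigmatropic rearrangement of an allyl vinyl or allyl aryl ether, sulfide or amine. In the drawing, N2 carries a methyl group, C7 and the allyl chain that starts at C3. C7 bears the trifluoroacetyl group and a double bond to the methylene end C8. On going across the arrow, C8-C5 forms and N2-C3 breaks. C7-N2 rises to a double bond and C8-C7 drops to a single bond. C3-C4 rises to a double bond and C4-C5 drops to a single bond. The path taken up here runs through a boat: at the saddle point, the six atoms of the ring lie roughly as in the boat form of cyclohexane, not as in its chair form.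

The forecaster thought that electrons would flow around this cyclic array of six atoms. It reasoned that bond breaking and bond making would happen together in one transition state. The forecaster expected the boat to cost some energy against a chair arrangement. The forecaster mistakenly reasoned that the trifluoroacetyl group would conjugate with the nitrogen lone pair through the double bond at C7; with the group and the nitrogen both on C7, they are only cross-conjugated. It expected that supposed conjugation to stabilize the reactant and to make C8 less nucleophilic. On that premise, both effects should raise the barrier relative to the unsubstituted case. The forecaster argued that forming the imine would be a strong driving force, which should pull the barrier back down somewhat. It concluded that these effects would combine into one figure for the barrier. The forecaster judged that bond making and bond breaking would be fairly balanced. It assumed that nitrogen-carbon bonds would lengthen readily. The breaking bond N2-C3 was thought to end up shorter than the forming bond C8-C5 at the saddle point. The forecaster concluded that the transition state would sit midway along the path, neither early nor late.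

For the calculation, the level is ωB97M-V/def2-TZVP//B3LYP-D3(BJ)/def2-SVP in the gas phase and the energies are given in free energy (low modes after Grimme, 1 atm), unless something else is named; a barrier is counted from the reactant at its lowest located minimum. Between the two ends of the step, the calculation places a -9.8 kcal/mol reaction energy in free energy (low modes after Grimme, 1 atm) between the separate, relaxed molecules of the two sides at ωB97M-V/def2-TZVP//B3LYP-D3(BJ)/def2-SVP in the gas phase. The climb to the saddle point comes out as a barrier of 42.8 kcal/mol in free energy (low modes after Grimme, 1 atm) above the reactant at its lowest located minimum at ωB97M-V/def2-TZVP//B3LYP-D3(BJ)/def2-SVP in the gas phase. The blind forecast of 31.0 kcal/mol for the barrier in free energy (low modes after Grimme, 1 atm) above the reactant at its lowest located minimum at ωB97M-V/def2-TZVP//B3LYP-D3(BJ)/def2-SVP in the gas phase lies 11.8 kcal/mol under the calculated value.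

The geometry comes next, beginning with the new bond. The path ends at a C8-C5 distance of 1.55 Å at the product end of the path, and the optimised saddle point has a C8-C5 distance of 2.37 Å at the transition state. The forecast of 2.30 Å for C8-C5 is 0.07 Å shorter than the calculated value and counts as a hit. On the breaking side, the path starts from an N2-C3 distance of 1.46 Å at the reactant end of the path, and the saddle point has an N2-C3 distance of 2.14 Å at the transition state. The forecast of 2.02 Å for N2-C3 is 0.12 Å shorter than the calculated value and counts as a hit.

Bond orders complete the description of this structure, and by bond order is meant the Wiberg bond order in the IAO basis, by charge the IAO charge, at B3LYP-D3(BJ)/def2-SVP. The saddle point has a bond order of 0.31 for C8-C5 at the transition state and a bond order of 0.39 for N2-C3. Around the ring, the same structure has a bond order of 1.40 for C7-N2 and a bond order of 1.43 for C3-C4. Beside these stand a bond order of 1.45 for C8-C7 and a bond order of 1.53 for C4-C5. In terms of progress, C8-C5 has made 32% of its change in bond order, and N2-C3 has made 60% of its change in bond order. N2-C3 is further along than C8-C5 at the transition state, with a synchronicity of 0.69 at the transition state. By this measure, bond making and bond breaking are less balanced than the forecaster judged. The path has a single stage. The two forming and breaking bonds have made 46% of their change in bond order on average at the transition state. The blind forecast that the transition state would be central holds: the saddle point is central.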